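In the reaction `[H]/[O+:9]=[C-:3]/[CH:5](O)[C:7](N)=O>>N[C:7](=O)/[C:3]([OH:9])=[CH:5]/O`, C7-C3 forms and C7-C5 breaks. A carbon-carbon bond forms, a carbon-carbon bond breaks, a carbon-carbon single bond becomes a double bond and a carbon-oxygen double bond becomes a single bond: this step and the other members of its class, steps that start from one molecule, taken from a public data set and computed anew, share this pattern of bonds. For the class it counts which bonds change and which of them share an atom, nothing else in the molecule; no member has more than 10 non-hydrogen atoms. The reactant is built on a chain of three carbons, C3, C5 and C7. At one end, C3 bears no hydrogen and has two neighbours, C5 and O9; it carries a formal negative charge and is joined by a double bond to O9, which carries a formal positive charge and a hydrogen. The middle atom, C5, bears a hydrogen and a hydroxyl group. C7, at the other end, is the carbon of a primary amide group, with its nitrogen and its carbonyl oxygen. The amide group thereby passes from C5 to the neighbouring C3. C3-O9 drops to a single bond, and C5-C3 rises to a double bond. At the saddle point, C3, C5 and C7 form a three-membered ring, with O9 outside it. The product is an enediol free of formal charges: C3 now bears the amide group, the new double bond joins it to C5, and each of these two carbons bears one hydroxyl group. Electronic energies in the gas phase, barriers from the minimum at the reactant end of the path; both levels on geometries from B3LYP-D3(BJ)/def2-SVP. +2.5 kcal/mol: by so much this step's barrier moves from B3LYP-D3(BJ)/def2-SVP, 12.7 kcal/mol, to ωB97M-V/def2-TZVP, 15.2 kcal/mol. In its class, 62 steps computed alike, the same change comes to +2.4 kcal/mol in the median and to between +0.4 kcal/mol and +3.7 kcal/mol in eight of ten: this step lies inside that span. The barrier at B3LYP-D3(BJ)/def2-SVP with the class's median added came within 2.0 kcal/mol of the barrier at ωB97M-V/def2-TZVP in eight of ten or more of these steps: allow for as much on a next step of the class. For this step the sum of 12.7 kcal/mol and the median is 15.1 kcal/mol; the barrier at ωB97M-V/def2-TZVP is 15.2 kcal/mol, 0.1 kcal/mol away, within the allowance; without the median the distance is 2.5 kcal/mol. This step belongs to the 62 steps counted.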